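`C[n:2]1ccc(N)[cH:4]1>>C[NH+:2]1C=CC(N)=[C-:4]1` is the first reaction and `C[C:7](=[O:10])/[C:8](N)=[C:5](/C)O>>C[C:7]12[O:10][C:8]1(N)[C:5]2(C)O` is the second reaction. Each drawing labels the atoms whose bonds change, and each label stays with its atom from left to right.

The first reaction starts from a five-membered ring of four carbon atoms and one nitrogen atom, a pyrrole ring. The ring nitrogen, N2, bears a methyl group. The ring carbon C4 stands next to N2 and holds the hydrogen H4. Its other ring neighbour carries an amino group. The two remaining ring carbons each bear one hydrogen. Drawn with alternating bonds, the ring has two carbon-carbon double bonds, one of them joining C4 to the amino-bearing carbon. The molecule is neutral, with no formal charge on any atom. What changes is the position of one hydrogen. The bond C4-H4 breaks and the bond N2-H4 forms, and no other bond on the drawing changes. H4 thus passes from a ring carbon to the ring atom beside it, and the ring keeps its five atoms. N2 ends with four bonds, to the methyl group, to the former H4 and to its two ring carbons, and carries a formal plus charge. C4 keeps its double bond to the amino-bearing carbon, now has no hydrogen and carries a formal minus charge. New at the end is a pair of formal charges on neighbouring ring atoms, in a molecule that is still neutral overall. The methyl group, the amino group and the other two ring hydrogens pass through unchanged. Counted off the drawing, the reactant has eight bonds to hydrogen: three in the methyl group, two in the amino group and three on the ring. The level is ωB97M-V/def2-TZVP on geometries from B3LYP-D3(BJ)/def2-SVP in the gas phase throughout; each barrier is counted from the minimum at the reactant end of the path. A frequency calculation at B3LYP-D3(BJ)/def2-SVP gives the zero-point and thermal terms; the temperature is 298.15 K. From electronic energy to free energy, the first reaction's barrier in kcal/mol reads 83.2 (electronic energy), 80.2 (zero-point energy added), 79.9 (enthalpy), 80.6 (free energy, harmonic, 1 atm), 80.5 (free energy, low modes after Grimme, 1 M).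

The second reaction starts from an open chain that contains no ring. Its backbone is three carbon atoms in a row, C7, C8 and C5. C7 is a carbonyl carbon: it bears a methyl group and a double bond to O10. C8, the middle atom, bears an amino group and a double bond to C5. C5 bears a methyl group and a hydroxyl group. The chain thus holds one carbon-oxygen double bond and one carbon-carbon double bond, joined through the single bond between C7 and C8. Neither side of the drawing carries a formal charge. The bond C5-C7 forms between the two ends of the backbone and closes a three-membered ring of C5, C7 and C8. The bond C8-O10 forms as well and closes another three-membered ring, of C7, C8 and O10. C8-C5 drops to a single bond, and C7-O10 drops to a single bond. Each of the four named atoms keeps all its old neighbours and takes on one new one, and no bond on the drawing breaks. In the calculation, the reacting atoms form a ring of four atoms at the transition state, running from C5 to C7, O10, C8 and back to C5. The product has no double bond left. Its two three-membered rings share the carbon-carbon bond between C7 and C8, so both of these atoms stand in both rings. One ring is all carbon and the other holds the oxygen O10. The hydroxyl group, the amino group and the two methyl groups pass through untouched, and the drawing has nine bonds to hydrogen on each side. The barrier of the second reaction, kind by kind, in kcal/mol: 79.0 (electronic energy), 77.7 (with zero-point energy), 77.2 (enthalpy), 78.9 (free energy, harmonic, 1 atm), 78.5 (free energy, low modes after Grimme, 1 M).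

Side by side, in the first reaction a hydrogen is among the atoms whose bonds form or break, in the second reaction none is; both start from one molecule and end as one; the two are paired because their electronic barriers lie within 5.0 kcal/mol, their heavy atoms within three, they share no molecule and are not of one class. The first reaction keeps one ring of five atoms from start to end, whereas the second reaction builds two rings from an open chain. One bond forms and one breaks in the first reaction; two bonds form in the second reaction and none breaks. The drawn double bonds of the first reaction stay where they are, while both double bonds of the second reaction give way to single bonds. Formal charges appear on the right side of the first reaction alone; the second reaction is drawn free of charges throughout. Oxygen occurs in the second reaction alone, as a carbonyl oxygen and a hydroxyl oxygen, and the first reaction has its second nitrogen in the ring. An amino group stands in both drawings, on a ring carbon in the first reaction and on a chain carbon in the second reaction. From 1 atm to 1 M neither free-energy barrier moves: in each reaction one species becomes one saddle point. The low modes' treatment after Grimme moves the first reaction's barrier by -0.1 and the second's by -0.4 kcal/mol in the last step, apart from the standard state. The first reaction's barrier is the higher in both: by 4.2 kcal/mol in electronic energy and by 2.0 kcal/mol in free energy (low modes after Grimme, 1 M), a gap narrower by 2.2 kcal/mol. Zero-point energy changes the first reaction's barrier less the second's by -1.7, the step to enthalpy by +0.2, the step to free energy by -1.0 and the last step by +0.3 kcal/mol: -2.2 kcal/mol in all, from +4.2 kcal/mol in electronic energy to +2.0 kcal/mol in free energy (low modes after Grimme, 1 M); a plus raises the first reaction's barrier against the second's. No other step moves the gap as far as zero-point energy does; in 74 of every 100 pairs of this kind (a hydrogen at the changing bonds in one reaction alone; both from one molecule to one) drawn as this one is, computed alike, in which one step leads at all, the same step leads. Adding zero-point energy moves the first reaction's barrier by -3.0 and the second reaction's by -1.3 kcal/mol: the first reaction's step is the lower by 1.7 kcal/mol. The bond C4-H4 breaks at the ring carbon that stands between N2 and the amino-bearing carbon. In the calculation, the first reaction has eight modes above 2,500 cm-1 in the reactant and seven at the saddle point; the second has nine and nine; in both the first count equals the number of bonds to hydrogen atoms; C4-H4, the one bond to hydrogen that breaks in the first reaction, stands beside one such mode that is missing at its saddle point; the second reaction has no bond to hydrogen that breaks and keeps every such mode. Across the same two drawings, of the two zero-point steps the modes above 2,500 cm-1 give -4.5 in the first reaction and +0.2 kcal/mol in the second, 4.7 kcal/mol apart, the lower in the first reaction; all other modes together give +1.5 in the first and -1.5 kcal/mol in the second. For the hydrogen shift on one side and the two ring closures on the other, as in 79 of 100 pairs of this kind, the reaction with a hydrogen among the atoms whose bonds form or break has the lower zero-point step; this share is counted over all pairs of the kind, and asks only which zero-point step is the lower. The modes above 2,500 cm-1 are the stretches of the bonds to hydrogen; in the first reaction the hydrogen whose bond breaks has no such stretch at the saddle point, and that stretch's zero-point energy comes off the barrier; all other modes together take back 3.0 kcal/mol of the 4.7 kcal/mol that the modes above 2,500 cm-1 put between the two zero-point steps.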